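The ring of reacting atoms, five of them at the saddle point, comes from this reaction as drawn: `[N-:3]=[N+:6]=[O:5].c1ccc([C:8]#[CH:9])nc1>>c1ccc(-[c:8]2[n:3][n:6][o:5][cH:9]2)nc1`. As drawn, from left to right, this step is a 1,3-dipolar cycloaddition of nitrous oxide to an alkyne. Nitrous oxide, `[N-:3]=[N+:6]=[O:5]`, is a chain of three atoms: N3 at one end with the formal negative charge, N6 in the middle with the formal positive charge, O5 at the other end, and a double bond on each side of N6. The alkyne, `c1ccc([C:8]#[CH:9])nc1`, is a terminal one: C9 carries a hydrogen, and C8 carries a pyridine ring, joined through the ring carbon next to the ring nitrogen. Two bonds form: O5-C9 joins the oxygen end of the chain to the hydrogen-bearing carbon, and N3-C8 joins the nitrogen end to the pyridine-bearing carbon. The product, `c1ccc(-[c:8]2[cH:9][o:5][n:6][n:3]2)nc1`, has a new five-membered ring and no formal charges, and O5-N6, N6-N3 and C9-C8 are now bonds of that ring. Both barriers start from the separated molecules; B3LYP-D3(BJ)/def2-SVP, gas phase, is the level of geometries, harmonic frequencies and energies alike; in this class two molecules meet at the saddle point. To the electronic barrier is added the change in zero-point energy, the energy that a molecule's vibrations keep even at absolute zero. With zero-point energy the barrier of this step reads 24.4 kcal/mol, in electronic energy 23.7 kcal/mol: they differ by the correction, +0.7 kcal/mol. Counted over 119 of the class's steps, the correction has a median of +0.6 kcal/mol; the middle four fifths reach from +0.5 kcal/mol to +0.7 kcal/mol; the step told here lies at the upper end of that range. An estimate for a further step of the class: its electronic barrier and 0.6 kcal/mol on top, give or take 0.1 kcal/mol; at least four counted steps in five bear that out. Tried on this step: 23.7 kcal/mol and 0.6 kcal/mol add up to 24.3 kcal/mol; the calculation gives 24.4 kcal/mol: 0.1 kcal/mol off, inside the margin.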